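Which groups sit on the reacting atoms in `CC(=O)c1ccc([CH2:3][S:9][S@@:6](C)=[O:4])cc1>>CC(=O)c1ccc([CH:3]=[S:9])cc1.C[S:6][OH:4]`?

As drawn, from left to right, this step is a syn elimination of a thiosulfinate over five centres, giving a thiocarbonyl compound and a sulfenic acid.

C3 is a methylene carbon. It carries H3, a second hydrogen, S9 and a benzene ring with an acetyl group in the para position. S9 stands between C3 and S6 and bears nothing else. S6 bears a methyl group, S9 and O4, the oxygen drawn double to it, and S6 is drawn with a defined configuration.

Which bonds form and which break? The C3-H3 bond breaks, the new H3-O4 bond forms, and the S9-S6 bond breaks.

What shape do the reacting atoms take at the saddle point? There C3, H3, O4, S6 and S9 form a ring of five atoms.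

What is new in the two product molecules? C3-S9 rises to a double bond, which leaves C3 with one hydrogen and S9 as a terminal sulfur. S6-O4 drops to a single bond, and O4 bears the former H3.

The two barriers told here count from the reactant at its lowest located minimum; in this class one molecule passes through the saddle point; all at B3LYP-D3(BJ)/def2-SVP in the gas phase, the geometries and harmonic frequencies too. No vibration is ever at rest; what all of them keep at absolute zero is the zero-point energy, and its change enters the barrier. -3.7 kcal/mol: that is the correction of this step, whose barrier is 14.9 kcal/mol in electronic energy and 11.2 kcal/mol with zero-point energy. Among 32 steps of this class the correction runs from -3.7 kcal/mol to -3.3 kcal/mol in four cases of five, with -3.6 kcal/mol as its median; the step told here lies at the lower end of that range. With only the electronic barrier of a further step in hand: take off 3.6 kcal/mol, keep 0.3 kcal/mol as margin; at least four of five counted steps lay inside. For this step the median correction gives 11.3 kcal/mol, the computed barrier 11.2 kcal/mol: a gap of 0.1 kcal/mol, inside the margin. A basis as small as def2-SVP describes oxidised sulfur poorly. B3LYP-D3(BJ)/def2-SVP puts this step's electronic barrier too low: on the same geometries ωB97M-V/def2-TZVP gives 25.4 kcal/mol.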